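`C[C:7]#[N+:2][CH2-:8].CC/[CH:3]=[CH:5]/[N+](=O)[O-]>>CC[C@H:3]1[C:7](C)=[N:2][CH2:8][C@@H:5]1[N+](=O)[O-]`

`C[C:7]#[N+:2][CH2-:8].CO/[CH:3]=[CH:5]/[N+](=O)[O-]>>CO[C@H:3]1[C:7](C)=[N:2][CH2:8][C@@H:5]1[N+](=O)[O-]`

The two reactions shown share their class: either one, taken from left to right as drawn, is a 1,3-dipolar cycloaddition of a nitrile ylide to an alkene.

The ethyl member carries an ethyl group on C3 where the methoxy member carries a methoxy group; that is the single change between the two drawings. On the left-hand side of each reaction stand two separate molecules. One is the same nitrile ylide in both: C7 bears a methyl group and is triply bonded to N2, which has a formal positive charge and is bonded to the methylene carbon C8, which has a formal negative charge. The other is an alkene with the double bond C3-C5, and C5 bears the nitro group. On the right-hand side stands one molecule, a five-membered ring of C3, C7, N2, C8 and C5. Two bonds are new there: C7-C3 forms and C8-C5 forms. C3-C5 drops to a single bond, the triple bond at N2 appears as a double bond, and the formal charges on N2 and C8 are gone. The changed group sits directly on C3, an atom whose bonds change, on both sides of the reaction: on the alkene carbon at the left and on the ring carbon joined to C7 and C5 at the right.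

Structures are not part of the comparison: reactants and products are the gas-phase ones in both media; one definition serves both members: right-hand side less left-hand side, taken between the separate, relaxed molecules of the two sides; lower means further towards the negative; at 1.0 kcal/mol or less apart, two reaction energies are too close to call; neither the kind of energy nor the level changes: each number is an electronic reaction energy at B3LYP-D3(BJ)/def2-SVP. In the gas phase the ethyl member shows a reaction energy of -72.2 kcal/mol, the methoxy member one of -66.8 kcal/mol; the difference comes to 5.4 kcal/mol, and the lower value belongs to the ethyl member. For the reaction energy in a conductor-like polarizable continuum model of toluene the calculation returns -71.7 kcal/mol for the ethyl member and -65.5 kcal/mol for the methoxy member; the difference comes to 6.2 kcal/mol, and the lower value belongs to the ethyl member. The methoxy member's reaction energy less the ethyl member's equals the energy of an exchange on paper, in which the methoxy member's reaction runs forwards and the ethyl member's backwards. The shifts from the gas phase to the conductor-like model of toluene are +0.5 kcal/mol (the ethyl member) and +1.3 kcal/mol (the methoxy member); that takes the difference from +5.4 kcal/mol to +6.2 kcal/mol: a change of 0.8 kcal/mol. Within the class (328 counted pairs from 315 reactions), the median sizes are 0.3 kcal/mol for the shift of a reaction energy and 0.2 kcal/mol for the change of a difference; in eight pairs out of ten the change stays at 0.3 kcal/mol or less; 225 pairs can be ranked in the gas phase, and in the conductor-like model of toluene the ranking is unchanged in 220, reversed in none and lost, as too close, in 5; this pair is one of the pairs counted for the class. For a pair of the class that was not counted, the difference in the gas phase is kept as the estimate in the conductor-like model of toluene, with 0.3 kcal/mol either way covering eight cases out of ten; the ranking is kept in 220 of 225 ranked pairs; a difference changes by 0.2 kcal/mol in the median, a reaction energy on its own shifts by 0.3 kcal/mol: more, though not twice as much; what is measured is the change of medium, not the error of the continuum model. Held against that rule, this pair's difference changes by 0.8 kcal/mol, outside the rule's 0.3 kcal/mol; in the gas phase as in the conductor-like model of toluene, the lower reaction energy belongs to the ethyl member.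

How often such an estimate holds was counted on some computed cases of the class; for further cases it may hold less often.

With the geometries unchanged, a better level, ωB97M-V/def2-TZVP, gives gas-phase reaction energies of -79.1 kcal/mol for the ethyl member and -74.7 kcal/mol for the methoxy member.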